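`[CH:1]#[N+:8][CH2-:5].COC(=O)[CH:7]=[C:4](C)C`

The bonds to make are C1-C4 and C5-C7, and none is drawn as broken, in the reaction `[CH:1]#[N+:8][CH2-:5].COC(=O)[CH:7]=[C:4](C)C>>COC(=O)[C@@H:7]1[CH2:5][N:8]=[CH:1][C:4]1(C)C`. The step drawn here, read from left to right, is a 1,3-dipolar cycloaddition of a nitrile ylide to an alkene. The ylide is a chain of three heavy atoms: C1 carries one hydrogen and a triple bond to N8, N8 carries the formal positive charge, and C5 is a methylene end with the formal negative charge. The alkene is a methyl ester with a double bond between C7 and C4. C7 bears the ester group and one hydrogen, and C4 bears two methyl groups. In the new bonds, C1 of the ylide joins C4, and the methylene end C5 joins C7. C4-C7 drops to a single bond. The carbon-nitrogen triple bond of the ylide is drawn as a double bond in the product, which carries no formal charge. That product is a five-membered ring of C1, N8, C5, C7 and C4, and its C7 is drawn with a defined configuration. All barriers rest on electronic energies from B3LYP-D3(BJ)/def2-SVP; a solvent model enters by single points alone, on the geometries optimised in the gas phase; the zero of every barrier is the separated molecules. For this step a barrier of 2.7 kcal/mol in the gas phase stands beside one of 3.2 kcal/mol in a conductor-like polarizable continuum model of toluene; the shift with the change of medium is +0.5 kcal/mol. Taking the 166 counted steps of the class together, the barrier shifts by a median of +1.0 kcal/mol, in eight of ten steps by +0.5 kcal/mol to +1.5 kcal/mol; this step belongs to those counted and lies at the lower edge of that span. Turning to a further step of this class, the estimate of the barrier in the conductor-like model of toluene is the value in the gas phase plus 1.0 kcal/mol; the margin that goes with the estimate is 0.5 kcal/mol (so far does the span reach from its median); the margin is as wide as the shift scatters in the class and says nothing of a model's accuracy. Carried out on this step, the rule gives 2.7 kcal/mol plus 1.0 kcal/mol, that is 3.7 kcal/mol, and the calculation in the conductor-like model of toluene has 3.2 kcal/mol, and that leaves 0.5 kcal/mol, inside the margin; with nothing added the gap would be the same, 0.5 kcal/mol.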